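Exam question: starting from the structures alone, trace this step along its path from the reactant end to the product end, and state how high its barrier lies and where its transition state stands: `CC(=O)/[CH:8]=[S+:3]/[O-:7].CC(C)(C)[C:6]#[CH:9]>>CC(=O)[C@@H:8]1[S:3][O:7][CH:9]=[C:6]1C(C)(C)C`.

Answer. In `CC(=O)/[CH:8]=[S+:3]/[O-:7]`, C8 bears one hydrogen and a carbonyl group, and the carbon of that carbonyl group carries a methyl group. C8 is double-bonded to S3, which has the formal positive charge, and S3 is single-bonded to O7, which has the formal negative charge. In `[CH:9]#[C:6]C(C)(C)C`, C6 bears a tert-butyl group and is triple-bonded to C9, and C9 bears one hydrogen.

Reading across the arrow, two bonds form: C8-C6 and O7-C9. C8-S3 drops to a single bond, and C6-C9, a triple bond on the left, stands as a double bond on the right. The atoms C8, S3, O7, C9 and C6 make up one ring in `CC(=O)[C@@H:8]1[S:3][O:7][CH:9]=[C:6]1C(C)(C)C`, and that ring carries the carbonyl group on C8 and the tert-butyl group on C6. With four different neighbours, C8 is a stereocentre there.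

The step drawn here, read from left to right, is a 1,3-dipolar cycloaddition of a sulfine (a thiocarbonyl oxide) to an alkyne. This sulfine has two forms, and this step starts from the one with the larger group on carbon across from the oxygen; its barrier and reaction energy count from that form alone.

The setting, unless another is named: electronic energy, B3LYP-D3(BJ)/def2-SVP, the gas phase, with a barrier measured from the complex of the two partners. By bond order is meant the Wiberg bond order in the IAO basis, by charge the IAO charge.

The atoms to watch along the path are the pairs C8 with C6 and O7 with C9. In the computed path, 3% into the stretch of the path in which the bonds change, the electronic energy at B3LYP-D3(BJ)/def2-SVP in the gas phase stands at 11.4 kcal/mol above the complex of the two partners; C8-C6 is 2.73 Å long (bond order 0.06), O7-C9 is 2.43 Å long (0.07).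

Where does the transition state lie? The transition state lies at 38% of the stretch of the path in which the bonds change.

At the transition state the reacting atoms form a ring of five atoms, and its shape is s-trans: the oxygen of the carbonyl group on C8 lies on the side of its bond to C8 away from the double bond C8-S3.

How high is that transition state? The calculation finds a barrier of 20.3 kcal/mol at B3LYP-D3(BJ)/def2-SVP in the gas phase, in electronic energy, above the complex of the two partners. Beside it stands a barrier of 28.9 kcal/mol at ωB97M-V/def2-TZVP//B3LYP-D3(BJ)/def2-SVP in the gas phase, in electronic energy, above the complex of the two partners.

How far have C8-C6 and O7-C9 come at this point? The two forming bonds have made 31% of their change in bond order at the transition state, on average: by that measure (under 40% early, over 60% late) it is early; where it lies on the way, in per cent of the stretch, is another measure.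

The path has a single stage.

Back to the atoms C8 and C6, and O7 and C9, now near the close of the stretch. On the same computed path, 99% into the stretch of the path in which the bonds change, the electronic energy at B3LYP-D3(BJ)/def2-SVP in the gas phase stands at 35.2 kcal/mol below the complex of the two partners; C8-C6 is 1.69 Å long (bond order 0.92), O7-C9 is 1.39 Å long (1.04).

The path goes on beyond the point at 99% of that stretch: the energy there is still 20.0 kcal/mol above the minimum at the product end of the path. In the calculation, the step as drawn has a -55.2 kcal/mol reaction energy at B3LYP-D3(BJ)/def2-SVP in the gas phase, in electronic energy, between the minima at the two ends of the path. The def2-SVP basis is too small for the bonds of oxidised sulfur. With the geometries unchanged, a better level, ωB97M-V/def2-TZVP, gives this step a reaction energy of -46.6 kcal/mol.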